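A: One bond has to break in `C[C:9]1=[C:7](C)[C@H:6](OC(F)(F)F)[C:3]1=O>>C[C:9](/[C:7](C)=[CH:6]\OC(F)(F)F)=[C:3]=O`, and three have to change order. C3-C6 breaks. C3-C9 rises to a double bond, C7-C6 rises to a double bond, and C9-C7 drops to a single bond. No bond forms between atoms that were apart.

B: Both sides hold the same atoms, so this is one molecule going to one molecule. What sits where on the left?

A: A four-membered ring of C3, C6, C7 and C9. C3 is the carbonyl carbon, bonded to C6 and C9. C6 carries one hydrogen and the trifluoromethoxy group, and it is the one stereocentre drawn. C7 and C9 each carry a methyl group, and they share the ring double bond.

B: And on the right?

A: An open chain, with the ring gone. C3 has two double bonds, one to oxygen and one to C9. C9 keeps its methyl group and is joined to C7 by a single bond. C7 keeps its methyl group and has a double bond to C6, which still holds the hydrogen and the trifluoromethoxy group.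

B: What do we call the step?

A: The step drawn here, read from left to right, is an electrocyclic ring opening of a cyclobutenone to a vinylketene.

B: Let me put the open points. How high is the path? Where on it does the transition state lie? How long is C3-C6 at the points we look at, and what bond order does it have there?

A: We can walk it from the reactant end. By convention here, barriers are counted from the minimum at the reactant end of the path; unless something else is named they are given in electronic energy, in the gas phase, at B3LYP-D3(BJ)/def2-SVP.

B: And the bond orders?

A: For those, the bond orders are of Wiberg's kind, in the IAO basis.

B: Where do we look along the way?

A: At the distance between C3 and C6, the one ring bond that is lost.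

B: Go on, then. What do those two atoms show?

A: 50% into the stretch of the path in which the bonds change, the electronic energy at B3LYP-D3(BJ)/def2-SVP in the gas phase stands at 34.3 kcal/mol above the minimum at the reactant end of the path; C3-C6 is 2.09 Å long (bond order 0.46).

B: Where is the top of the path?

A: The transition state lies at 59% of the stretch of the path in which the bonds change. Judged by how far the bond changes have come, the transition state is late.

B: And the shape of the profile?

A: The path runs in one stage.

B: At what point of the stretch is C3-C6 through the middle of its change?

A: C3-C6 is half changed at 49% of the stretch of the path in which the bonds change.

B: How high is that transition state?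

A: The climb comes out as a 35.1 kcal/mol barrier in electronic energy above the minimum at the reactant end of the path at B3LYP-D3(BJ)/def2-SVP in the gas phase. Beside it stands a 37.8 kcal/mol barrier in electronic energy above the minimum at the reactant end of the path at ωB97M-V/def2-TZVP//B3LYP-D3(BJ)/def2-SVP in the gas phase.

B: Now the far side of the top. What do we look at there?

A: Stay with the same two atoms, C3 and C6. 98% into the stretch of the path in which the bonds change, the electronic energy at B3LYP-D3(BJ)/def2-SVP in the gas phase stands at 26.6 kcal/mol above the minimum at the reactant end of the path; C3-C6 is 2.53 Å long (bond order 0.10). At 98% of that stretch the path is not yet at its end: the energy there lies 23.4 kcal/mol above the minimum at the product end of the path. The step carries a reaction energy in electronic energy between the minima at the two ends of the path at B3LYP-D3(BJ)/def2-SVP in the gas phase that comes to 3.2 kcal/mol.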